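The trifluoromethyl member: `O=[C:7]1[O:6][C@@H:8]2[CH:4]=[CH:5][C@@:1]1(C(F)(F)F)[C:2](c1cccs1)=[CH:11]2>>O=[C:7]=[O:6].FC(F)(F)[c:1]1[cH:5][cH:4][cH:8][cH:11][c:2]1-c1cccs1`. The chloro member: `O=[C:7]1[O:6][C@H:8]2[CH:4]=[CH:5][C@:1]1(Cl)[C:2](c1cccs1)=[CH:11]2>>O=[C:7]=[O:6].Cl[c:1]1[cH:5][cH:4][cH:8][cH:11][c:2]1-c1cccs1`. Taken from left to right as drawn, each of the two reactions is a retro-Diels-Alder loss of carbon dioxide from the bicyclic adduct of a 2-pyrone and an alkyne.

Whichever member you have in hand, the core is the same: a bicyclic lactone built on a six-membered carbon ring, with the lactone bridged across that ring. In both, the left-hand side is that one molecule, and the right-hand side is two molecules: carbon dioxide and a substituted benzene. The bridgeheads are C1 and C8, and the bridge runs from C1 through the carbonyl carbon C7 and the ring oxygen O6 to C8. The double bonds of the carbon ring on the left are C5-C4 and C2-C11, and C2 carries a thiophene ring. Two bonds break: C1-C7 and C8-O6. No bond forms between atoms that stand apart on the left. O6-C7, a single bond in the lactone, rises to a double bond in carbon dioxide. C1-C5, C1-C2, C4-C8 and C8-C11, single on the left, gain double-bond character in the benzene ring, and C5-C4 and C2-C11 give up part of theirs there.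

The one change: the trifluoromethyl member has a trifluoromethyl group on C1 where the chloro member has a chlorine atom. On the left the group sits on the bridgehead, directly on an atom whose bond to C7 breaks, and across the ring from C8. On the right it stands on the benzene carbon C1, next to C2, with C8 opposite.

At neither level is a structure relaxed again: reactants and products stand as optimised at B3LYP-D3(BJ)/def2-SVP; right-hand side less left-hand side, taken between the separate, relaxed molecules of the two sides: that is either member's reaction energy; a difference of 1.0 kcal/mol or less is too close to call; above that, the lower reaction energy is the more negative or less positive one; gas phase and electronic energy are common to the four reaction energies. The trifluoromethyl member's reaction energy at B3LYP/def2-SVP amounts to -55.6 kcal/mol, the chloro member's to -57.3 kcal/mol; the chloro member's reaction energy is the lower of the two, by 1.7 kcal/mol. Taken at B3LYP-D3(BJ)/def2-SVP, the reaction energy is -49.2 kcal/mol in the trifluoromethyl member's case and -51.2 kcal/mol in the chloro member's: the chloro member is lower in reaction energy by 2.0 kcal/mol. Run the chloro member's reaction forwards and the trifluoromethyl member's backwards, on paper: the energy of that exchange is the chloro member's reaction energy less the trifluoromethyl member's. Putting B3LYP-D3(BJ)/def2-SVP in place of B3LYP/def2-SVP shifts the trifluoromethyl member's reaction energy by +6.4 kcal/mol and the chloro member's by +6.1 kcal/mol; with its sign, the difference is -1.7 kcal/mol before and -2.0 kcal/mol after the change, 0.3 kcal/mol apart. The count for this class covers 329 pairs built from 247 reactions: this change of level shifts a reaction energy by 5.8 kcal/mol and the difference within a pair by 0.2 kcal/mol, median sizes; in eight pairs out of ten the difference changes by at most 0.4 kcal/mol; 251 pairs can be ranked at B3LYP/def2-SVP, and at B3LYP-D3(BJ)/def2-SVP the ranking is unchanged in 239, reversed in none and lost, as too close, in 12; this pair is one of the pairs counted for the class. If a pair is a new one of this class, estimate the difference at B3LYP-D3(BJ)/def2-SVP by the one at B3LYP/def2-SVP; eight times out of ten the two lie within 0.4 kcal/mol; of the 251 ranked pairs the ranking survives in 239; one reaction energy alone shifts by 5.8 kcal/mol in the median, at least double the 0.2 kcal/mol of a difference; agreement between the two settings is counted; the accuracy of either level is a separate matter. The rule, applied to this pair, misses by 0.3 kcal/mol, within the 0.4 kcal/mol allowed; and the chloro member keeps the lower reaction energy from B3LYP/def2-SVP to B3LYP-D3(BJ)/def2-SVP.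

How often such an estimate holds was counted on some computed cases of the class; for further cases it may hold less often.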